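Draw the two aldehydes side by side. In `C=[C:2](C)[CH:3]=O` the carbon C2, the alkene carbon bonded to the aldehyde carbon C3, bears a methyl group. In `C=CC=O` the same carbon bears a hydrogen. The other end of the alkene is a methylene in both, and the partner in both is formamide, `N[CH:7]=[O:5]`, with its amino group on C7 and its carbonyl oxygen O5.

The reaction as drawn for the methyl member is `C=[C:2](C)[CH:3]=O.N[CH:7]=[O:5]>>C=[C:2](C)[C@@H:7](N)[O:5][CH:3]=O`. Reading across that scheme, C2-C7 forms, C3-O5 forms and C2-C3 breaks, while C7-O5 drops to a single bond. The reacting atoms make a ring of four atoms at the transition state. The varied group stands directly on C2, an atom that sits in both the new bond C2-C7 and the breaking bond C2-C3.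

The forecaster reasoned that a more substituted carbon should migrate more willingly. It reasoned that the methyl group would ease the partial positive character on C2 during the shift, and that the alkene would give up electrons to C7 more readily. The forecaster judged that this electronic help would outweigh any drawback of the extra group at C2. The forecaster concluded that the methyl member would have the lower barrier, and it guessed a figure for the gap.

Now the barriers. Energies are given in electronic energy at ωB97M-V/def2-TZVP//B3LYP-D3(BJ)/def2-SVP in the gas phase, unless something else is named, and a barrier is counted from the complex of the two partners. The blind forecast that the methyl member would have the lower barrier does not hold: the barrier in electronic energy above the complex of the two partners at ωB97M-V/def2-TZVP//B3LYP-D3(BJ)/def2-SVP in the gas phase for the hydrogen member, 67.5 kcal/mol, is lower than that for the methyl member, 68.7 kcal/mol. As for the size of the gap, the blind forecast of 2.0 kcal/mol for the gap by which the methyl member would lie below the other, both barriers taken in electronic energy above the complex of the two partners at ωB97M-V/def2-TZVP//B3LYP-D3(BJ)/def2-SVP in the gas phase, came out 3.2 kcal/mol too large. Read from one member to the other, the barrier in electronic energy above the complex of the two partners at ωB97M-V/def2-TZVP//B3LYP-D3(BJ)/def2-SVP in the gas phase of the methyl member lies 1.2 kcal/mol above that of the hydrogen member.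

Next come the transition states, one bond at a time. The charges are IAO charges and the bond orders are of Wiberg's kind, in the IAO basis, at B3LYP-D3(BJ)/def2-SVP. The bond to ask about at the varied carbon is the new one to the amide carbon. In the optimised structures, C7-C2 at the transition state of the hydrogen member, 2.01 Å, is shorter than C2-C7 at the transition state of the methyl member, 2.06 Å. The next question is the old bond from the varied carbon to the aldehyde carbon. Here C2-C3 at the transition state of the methyl member, 1.93 Å, is longer than C3-C2 at the transition state of the hydrogen member, 1.87 Å. The third bond starts on the neighbour of the varied carbon and runs to the amide oxygen. There O5-C3 at the transition state of the hydrogen member, 1.57 Å, and C3-O5 at the transition state of the methyl member, 1.56 Å, are about the same.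

Progress can also be read inside one structure. C3-O5 is further along than C2-C7 at the transition state of the methyl member, and at the transition state of the methyl member, C3-O5 and C2-C3 are about equally far along. For the place along the path, the transition state is central in both members.

The charges on the four reacting atoms come next, beginning with the atom that carries the change. The charge on C2 at the transition state of the methyl member, -0.10 e, is more positive than that at the transition state of the hydrogen member, -0.25 e. At the aldehyde carbon and the amide oxygen, the charge on C3 at the transition state of the hydrogen member, 0.35 e, and that at the transition state of the methyl member, 0.34 e, are about the same, and the charge on O5 at the transition state of the hydrogen member, -0.42 e, and that at the transition state of the methyl member, -0.42 e, are about the same. At the amide carbon, the charge on C7 at the transition state of the hydrogen member, 0.29 e, and that at the transition state of the methyl member, 0.29 e, are about the same.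

The products are `C=[C:2](C)[C@@H:7](N)[O:5][CH:3]=O` and `C=[CH:2][C@H:7](N)[O:5][CH:3]=O`, each with C7 bearing the amino group, C2 and O5, and with O5 carrying a formyl group. Last comes the energy of the step. The reaction energy in electronic energy between the minima at the two ends of the path at ωB97M-V/def2-TZVP//B3LYP-D3(BJ)/def2-SVP in the gas phase for the methyl member, -0.1 kcal/mol, is higher than that for the hydrogen member, -2.2 kcal/mol.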